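The question is how the step `CC(C)Oc1ccc(-[n:4]2[n:5][n:7][c:9](C)[n:3]2)cc1>>CC(C)Oc1ccc([N-:4][N+:3]#[C:9]C)cc1.[N:7]#[N:5]` runs along its path from the reactant end to the product end, bond by bond.

At the reactant end stands `CC(C)Oc1ccc(-[n:4]2[n:5][n:7][c:9](C)[n:3]2)cc1`, a five-membered ring of four nitrogen atoms and one carbon atom. Going round the ring, the atoms run N4, N5, N7, C9, N3 and back to N4. N4 carries a benzene ring, which holds an isopropoxy group in the para position, and C9 carries a methyl group. N5 and N7 stand next to each other, between N4 and C9.

On the right of the arrow stand two species. One is `CC(C)Oc1ccc([N-:4][N+:3]#[C:9]C)cc1`, an open chain in which N4 bears the benzene ring and a negative formal charge, N3 bears a positive one, and C9 bears the methyl group. In this chain N4 is joined to N3, and N3 to C9. The other is `[N:7]#[N:5]`, dinitrogen, built from N5 and N7. The isopropoxy group and the methyl group are drawn alike on both sides of the arrow. As drawn, from left to right, this step is a loss of dinitrogen from a 2,5-disubstituted tetrazole to a nitrile imine.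

Reading the two sides against each other, two ring bonds break: C9-N7 and N4-N5. N5-N7 is drawn as a triple bond on the right, and so is C9-N3.

Along the path, barriers are counted from the minimum at the reactant end of the path; unless something else is named they are given in electronic energy, in the gas phase, at B3LYP-D3(BJ)/def2-SVP. Bond orders are Wiberg bond orders in the IAO basis.

The bonds to watch are C9-N7 and N4-N5. 50% into the stretch of the path in which the bonds change, the electronic energy at B3LYP-D3(BJ)/def2-SVP in the gas phase stands at 37.3 kcal/mol above the minimum at the reactant end of the path; C9-N7 is 1.58 Å long (bond order 0.82), N4-N5 is 2.12 Å long (0.43).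

Do these two bonds break together or one after the other? Along the path C9-N7 lags behind N4-N5. In numbers, N4-N5 reaches half of its change at 32% of the stretch of the path in which the bonds change, and C9-N7 reaches half of its change at 56% of that stretch. The path has a single stage.

Where does the transition state lie? The transition state lies at 61% of the stretch of the path in which the bonds change. Judged by how far the bond changes have come, the transition state is late.

How high does it stand? The calculation gives a barrier of 40.1 kcal/mol in electronic energy above the minimum at the reactant end of the path at B3LYP-D3(BJ)/def2-SVP in the gas phase. Beside it stands a barrier of 48.0 kcal/mol in electronic energy above the minimum at the reactant end of the path at ωB97M-V/def2-TZVP//B3LYP-D3(BJ)/def2-SVP in the gas phase.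

Then C9 and N7 come back into view, with N4 and N5. 76% into the stretch of the path in which the bonds change, the electronic energy at B3LYP-D3(BJ)/def2-SVP in the gas phase stands at 36.5 kcal/mol above the minimum at the reactant end of the path; C9-N7 is 2.04 Å long (bond order 0.26), N4-N5 is 2.30 Å long (0.18).

The point at 76% of that stretch is not the path's end: its energy stands 16.0 kcal/mol above the minimum at the product end of the path. The step comes with a 20.5 kcal/mol reaction energy in electronic energy between the minima at the two ends of the path at B3LYP-D3(BJ)/def2-SVP in the gas phase.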